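A forecaster looking at this step could see the drawn structures, the bonds that change, the level and the medium. It could see no number of the calculation. The reaction as drawn is `[H]/N=[CH:2]\[NH:5]C.C/[N:9]=[N:1]\N>>[H]/N=[CH:2]\[N:1](N)[N:9](C)[NH:5]C`. Partner A is `[H]/N=[CH:2]\[NH:5]C`, which bears C2 and N5, and partner B is `C/[N:9]=[N:1]\N`, which bears N1 and N9. In the drawing, C2 also bears an imine nitrogen, N5 and N9 each bear a methyl group, and N1 bears an amino group. N1-C2 and N9-N5 form, N5-C2 breaks, and N1-N9 drops to a single bond. At the transition state the reacting atoms form a ring of four atoms.

The forecaster pictured one insertion step through a four-membered array with poor orbital overlap. It reasoned that N5-C2 would be costly to stretch because the lone pair on N5 would be delocalized toward the imine carbon. The forecaster judged that N9 would be only moderately electrophilic. It also judged that the amino group would help N1 toward C2, but that the two nitrogens on C2 would make that attack sluggish. The forecaster concluded that two neutral partners would have to pay for every bond change in one barrier. It reasoned that N5-C2 would resist stretching until the new N9-N5 bond was well developed. The forecaster expected N5-C2 to be clearly stretched and N9-N5 to be fairly short at the transition state. It concluded that the transition state would be late, past the midpoint and leaning toward the product.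

As to the height of the step, energies are given in electronic energy at B3LYP-D3(BJ)/def2-SVP in the gas phase, unless something else is named, and a barrier is counted from the separated molecules. The calculation gives a 72.9 kcal/mol barrier in electronic energy above the separated molecules at B3LYP-D3(BJ)/def2-SVP in the gas phase. The blind forecast of 42.0 kcal/mol for the barrier in electronic energy above the separated molecules at B3LYP-D3(BJ)/def2-SVP in the gas phase came out 30.9 kcal/mol too low.

The frontier orbitals of the separated molecules offer a further view of the pair. Partner A has the HOMO of partner A at -6.2 eV and the LUMO of partner A at 1.2 eV. Partner B has the HOMO of partner B at -6.2 eV and the LUMO of partner B at -0.3 eV. Across the pair, the gap from the HOMO of partner B to the LUMO of partner A, 7.4 eV, is larger than the gap from the HOMO of partner A to the LUMO of partner B, 5.9 eV.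

The geometry of the saddle point comes next. The bond that breaks starts from an N5-C2 distance of 1.37 Å at the reactant end of the path and stands at an N5-C2 distance of 1.58 Å at the transition state. The forecast of 1.90 Å for N5-C2 came out 0.32 Å too long. The new bond between the two fragments ends the path with an N9-N5 distance of 1.41 Å at the product end of the path, and the optimised saddle point has an N9-N5 distance of 1.46 Å at the transition state. The forecast of 1.70 Å for N9-N5 came out 0.24 Å too long. The other forming bond comes in with an N1-C2 distance of 2.18 Å, and the path ends with an N1-C2 distance of 1.40 Å at the product end of the path.

The next question is how far each bond has come, and for that bond orders are Wiberg bond orders in the IAO basis and charges are IAO charges. The saddle point has N9-N5 with a bond order of 0.92 at the transition state, N5-C2 with a bond order of 0.77 and N1-C2 with a bond order of 0.30. The drawn double bond appears as N1-N9 with a bond order of 1.04. The charges on the reacting atoms belong beside these figures. N5 carries -0.34 e on N5 at the reactant end of the path and -0.04 e on N5 at the transition state. N1 carries -0.01 e on N1 at the reactant end of the path and -0.39 e on N1 at the transition state. Bond by bond, N9-N5 has covered 92% of the way to its product bond order, and N5-C2 has covered 35% of the way to its product bond order. For the remaining bond, N1-C2 has covered 28% of the way to its product bond order, and on average the three forming and breaking bonds stand at 51% of their change in bond order. On the position of the saddle point along the path, the blind forecast that the transition state would be late does not hold: this is a central transition state.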